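In `[F:1][C:5][F:2].CC(C)(c1ccc(C(F)(F)F)cc1)[C:9]#[CH:7]>>CC(C)(c1ccc(C(F)(F)F)cc1)[C:9]1=[CH:7][C@@:5]1([F:1])[F:2]` two bonds have to be made, C5-C7 and C5-C9, and one bond of the alkyne has to give way: C7-C9 drops to a double bond. No bond breaks as drawn, and every atom of the two reactants reappears in the product. Take the left side atom by atom. The first reactant is difluorocarbene: C5 carries F1 and F2 and nothing else, so it stands with two bonds and bears no formal charge, two bonds short of the four it has on the right. The second reactant is a terminal alkyne. Its end carbon C7 carries one hydrogen and is triply bonded to C9. C9 in turn is bonded to a quaternary carbon that bears two methyl groups and a phenyl ring, and that ring has a trifluoromethyl group para to the quaternary carbon. On the right, C5 is bonded to both C7 and C9, so its four bonds go to F1, F2, C7 and C9. The product as drawn is a cyclopropene, a carbocycle of three atoms with one double bond in the ring and two fluorines on its saturated carbon. Both new bonds end on the one carbene carbon, and C5-C7 and C5-C9 form in the same step. The two drawn ends name the bonds that change and leave the path between them open.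

Energies are electronic, at B3LYP-D3(BJ)/def2-SVP; the barrier is counted from the complex of the two partners; each number in a solvent rests on single points at the gas-phase geometries and is set against the gas phase; 0.5 kcal/mol or less counts as about the same. The calculation gives this addition a barrier of 8.8 kcal/mol in the gas phase. The conductor-like model raises the barrier by 0.2 kcal/mol in acetonitrile and raises it by 0.1 kcal/mol in toluene: both count as about the same as in the gas phase. C7 keeps its one hydrogen in the product as drawn. SMD lowers the barrier by 0.7 kcal/mol in acetonitrile and lowers it by 0.9 kcal/mol in toluene. C9 keeps its bond to the quaternary carbon, which carries the two methyl groups and the phenyl ring. Between the conductor-like model and SMD the barrier differs most for toluene: by 1.0 kcal/mol, SMD's being the lower. F1 and F2 both stay on C5 as drawn. Charges are IAO charges. As drawn, C5 is the carbene carbon bearing F1 and F2, C7 is the alkyne carbon bearing hydrogen and C9 is the alkyne carbon bearing the quaternary carbon; at these atoms C5-C7 and C5-C9 form and C7-C9 drops to a double bond. At the transition state the labelled atoms bear about as much charge, signs aside, as at the reactant end of the path. Take 100 steps computed alike whose labelled atoms bear about as much charge, signs aside, at the transition state: acetonitrile in the conductor-like model lowers the barrier in 46 of them, leaves it about the same in 36 and raises it in 18; this step is among the 36 with about the same barrier; in SMD acetonitrile lowers this step's barrier.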